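I start with the bonds, and I read them off the drawing: `CC(C)/[N:4]=[C:6](\C)[N-:1][N+:2]#[C:7]C>>CC(C)[n:4]1[c:7](C)[n:2][n:1][c:6]1C`. C7-N4 is the bond to make. The chain N4, C6, N1, N2, C7 is already linked, so this one new bond closes a ring. I see nothing that has to break outright. N1-C6 gains double-bond character. C7-N2 is drawn triple on the left and C6-N4 is drawn double, and on the right both belong to the ring. The left side carries a negative charge on N1 and a positive charge on N2. The right side carries no formal charges, and its five-membered ring holds three nitrogens. As drawn, from left to right, this step is a ring closure of an N-imidoyl nitrile imine to a 4H-1,2,4-triazole.

Now my questions. How high is the barrier? From which point do I count it? Does the number move when I change the method on the same geometries? Does it move when I add a continuum medium?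

I fix the convention before I touch an energy: unless something else is named, an energy here is an electronic energy at ωB97M-V/def2-TZVP on geometries from B3LYP-D3(BJ)/def2-SVP in the gas phase, and a barrier is counted from the reactant at its lowest located minimum. On that footing, the calculation gives a barrier of 3.5 kcal/mol in electronic energy above the reactant at its lowest located minimum at ωB97M-V/def2-TZVP//B3LYP-D3(BJ)/def2-SVP in the gas phase.

Next, the zero. The minimum at the reactant end of the path is a starting point of its own. Counted from there, the step has a barrier of 3.5 kcal/mol in electronic energy above the minimum at the reactant end of the path at ωB97M-V/def2-TZVP//B3LYP-D3(BJ)/def2-SVP in the gas phase.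

Now I keep the structures and change the method. With the saddle point and the minima on both sides kept as optimised at B3LYP-D3(BJ)/def2-SVP, the barrier in electronic energy above the reactant at its lowest located minimum in the gas phase comes to 4.6 kcal/mol at B3LYP-D3(BJ)/def2-SVP, 5.1 kcal/mol at M06-2X/6-311+G(d,p), 4.7 kcal/mol at PBE0-D3(BJ)/def2-SVP, 4.4 kcal/mol at PBE0-D3(BJ)/def2-TZVP and 3.5 kcal/mol at ωB97M-V/def2-TZVP.

I take the comparisons one at a time, each against the method that made the geometries. Here is the opening one: in electronic energy in the gas phase, the change from B3LYP-D3(BJ)/def2-SVP to M06-2X/6-311+G(d,p)//B3LYP-D3(BJ)/def2-SVP moves the barrier, counted from the reactant at its lowest located minimum, by 0.5 kcal/mol, which counts as about the same. I move to the next: in electronic energy in the gas phase, the change from B3LYP-D3(BJ)/def2-SVP to PBE0-D3(BJ)/def2-SVP//B3LYP-D3(BJ)/def2-SVP moves the barrier, counted from the reactant at its lowest located minimum, by 0.1 kcal/mol, which counts as about the same. One more remains: in electronic energy in the gas phase, the change from B3LYP-D3(BJ)/def2-SVP to PBE0-D3(BJ)/def2-TZVP//B3LYP-D3(BJ)/def2-SVP moves the barrier, counted from the reactant at its lowest located minimum, by 0.2 kcal/mol, which counts as about the same.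

The medium comes last. I have two solvents, each with two continuum models, and I go through them one by one. I begin with this one: going from the gas phase to a conductor-like polarizable continuum model of acetonitrile at B3LYP-D3(BJ)/def2-SVP, in electronic energy, moves the barrier, counted from the reactant at its lowest located minimum, by 0.6 kcal/mol, which counts as about the same. I keep the solvent and swap the model: going from the gas phase to the SMD (solvation model based on density) continuum model of acetonitrile at B3LYP-D3(BJ)/def2-SVP, in electronic energy, moves the barrier, counted from the reactant at its lowest located minimum, by 0.9 kcal/mol, which counts as about the same. Then I change the solvent: going from the gas phase to a conductor-like polarizable continuum model of toluene at B3LYP-D3(BJ)/def2-SVP, in electronic energy, moves the barrier, counted from the reactant at its lowest located minimum, by 0.3 kcal/mol, which counts as about the same. Again I swap the model: going from the gas phase to the SMD (solvation model based on density) continuum model of toluene at B3LYP-D3(BJ)/def2-SVP, in electronic energy, moves the barrier, counted from the reactant at its lowest located minimum, by 0.7 kcal/mol, which counts as about the same.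

That leaves the destination of the step, the ring on the right.

The step shows a -55.8 kcal/mol reaction energy in electronic energy between the minima at the two ends of the path at B3LYP-D3(BJ)/def2-SVP in the gas phase.

The step shows a -62.2 kcal/mol reaction energy in electronic energy between the minima at the two ends of the path at ωB97M-V/def2-TZVP//B3LYP-D3(BJ)/def2-SVP in the gas phase.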